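How high is the barrier when this diazo compound closes to a ring, and where along the way does the transition state lie?

Good question, and the way in is to read the structures. At the reactant end of the path stands `CC(C)(C)[C:1]([C:5](C)=[CH2:2])=[N+:4]=[N-:3]`. C1 carries the tert-butyl group, is singly bonded to C5 and doubly bonded to N4. N4 bears the positive formal charge and is doubly bonded to N3, the terminal nitrogen, which bears the negative formal charge. C5 carries a methyl group and is doubly bonded to C2, a methylene end. So the chain C2, C5, C1, N4, N3 has five heavy atoms, with C2 at one end and N3 at the other.

Here is the whole step: `CC(C)(C)[C:1]([C:5](C)=[CH2:2])=[N+:4]=[N-:3]>>CC(C)(C)[C:1]1=[C:5](C)[CH2:2][N:3]=[N:4]1`. As drawn, from left to right, this step is a 1,5-electrocyclisation of a vinyldiazo compound to a 3H-pyrazole.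

The product holds a five-membered ring. The one bond that forms is C2-N3, and it closes that ring. In the drawing, C2-C5 drops to a single bond, C5-C1 rises to a double bond and C1-N4 drops to a single bond. N4-N3 is drawn double on both sides. The tert-butyl group stays on C1, the methyl group stays on C5, and C2 ends up as a ring methylene between C5 and N3.

A word on conventions, ahead of the path itself. Unless something else is named, an energy here is an electronic energy at B3LYP-D3(BJ)/def2-SVP in the gas phase, and a barrier is counted from the minimum at the reactant end of the path. Alongside that, the bond orders are of Wiberg's kind, in the IAO basis and the charges are IAO charges.

Look at C2 and N3 in the calculation: at 4% of the stretch of the path in which the bonds change the electronic energy at B3LYP-D3(BJ)/def2-SVP in the gas phase is 11.3 kcal/mol above the minimum at the reactant end of the path, with C2-N3 at 2.62 Å (bond order 0.12).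

Where does the transition state lie? The transition state lies at 44% of the stretch of the path in which the bonds change.

How far apart do C2 and N3 stand at that point? At 44% of the stretch of the path in which the bonds change the electronic energy at B3LYP-D3(BJ)/def2-SVP in the gas phase is 22.7 kcal/mol above the minimum at the reactant end of the path, with C2-N3 at 2.20 Å (bond order 0.43).

How high is the barrier? The climb comes out as a 22.7 kcal/mol barrier in electronic energy above the minimum at the reactant end of the path at B3LYP-D3(BJ)/def2-SVP in the gas phase. Beside it stands a 23.6 kcal/mol barrier in electronic energy above the minimum at the reactant end of the path at ωB97M-V/def2-TZVP//B3LYP-D3(BJ)/def2-SVP in the gas phase.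

How far has the bond change come at the transition state? Judged by how far the bond change has come at the transition state, 39% (under 40% early, over 60% late), the transition state is early; the per cent of the stretch says where it lies on the way, which is another measure.

When does C2-N3 reach half of its change? C2-N3 reaches half of its change at 52% of the stretch of the path in which the bonds change.

The path runs in one stage.

Watch C2 and N3 once more, the methylene end and the terminal nitrogen: at 97% of the stretch of the path in which the bonds change the electronic energy at B3LYP-D3(BJ)/def2-SVP in the gas phase is 6.0 kcal/mol below the minimum at the reactant end of the path, with C2-N3 at 1.60 Å (bond order 0.95). At 97% of that stretch the path is not yet at its end: the energy there lies 6.6 kcal/mol above the minimum at the product end of the path. The calculation gives a -12.6 kcal/mol reaction energy in electronic energy between the minima at the two ends of the path at B3LYP-D3(BJ)/def2-SVP in the gas phase.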